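The methylated pyrimidinedione stays as it is on both sides of this step, and the quinolone stays with it. I start from the drawing: `[N:8]1([CH2:1][CH2:7][CH:6]([n:5]2[cH:4]c(C)c([nH]c2=O)=O)[CH2:9][CH2:3]1)[CH2:2]c1cc(=O)c2ccccc2[nH]1`

No bond forms or breaks: this is a piperidine ring leaving its chair. I trace the atoms C7-C1-N8-C3-C9-C6 and return to C7. That is the saturated ring, with N8 as its nitrogen and C6 opposite it. C1, C3, C7 and C9 are methylene groups. C6 carries a hydrogen and N5. N5 is a ring nitrogen of the pyrimidinedione, and its neighbour C4 is the ring carbon bearing a hydrogen. N8 carries C2, a methylene outside the ring. C2 joins the quinolone at the carbon beside that system's ring nitrogen. Both large groups therefore sit at opposite ends of the moving ring.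

The origin of both energies and geometries is a neural network potential, OrbMol v2. Now I ask what the drawing leaves open. Which way does each substituent point in the chair? Is this chair the lower one? What shape does the ring reach at the end? How far does its puckering go? Does the link to the pyrimidinedione stay still? What does the top cost?

The chair is the one in which C2 on N8 is equatorial and N5 on C6 is axial. Whether this chair is the lower of the two was not computed. The ring begins as a chair and finishes as a boat-like form. The ring's puckering amplitude moves from 0.55 Å through 0.59 Å at the top to 0.76 Å. I keep my eye on C6, where the pyrimidinedione hangs. N5-C6 turns as well on the way.

The potential imitates ωB97M-V with def2-TZVPD. I turn to the energies now.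

Barriers start from the starting minimum, in gas-phase electronic energy. From the chair, I read a climb of 9.5 kcal/mol to the saddle point.

One initial conformer stands behind the barrier. The end lies 4.7 kcal/mol above the start. I also write down a barrier of 4.8 kcal/mol for the way back.

This is the first leg of a ring inversion; the way on to the other chair was not computed.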